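Reading `C1CC[CH:3]=[C:4]([CH:2]=[CH2:7])C1.c1ccc([CH:8]=[S:9])cc1>>c1ccc([C@@H:8]2[CH2:7][CH:2]=[C:4]3CCCC[C@H:3]3[S:9]2)cc1`, the bonds to make are C7-C8 and C3-S9.

As drawn, from left to right, this step is a hetero-Diels-Alder reaction of a diene with a thiocarbonyl compound.

The diene is `[CH2:7]=[CH:2][C:4]1=[CH:3]CCCC1`, a cyclohexene ring with a vinyl group on C4. C2 is the inner vinyl carbon and carries one hydrogen; C7 is the methylene end. C3 is the other alkene carbon of the ring, with one hydrogen and a ring methylene on it. Read as a chain, the diene runs C7, C2, C4, C3, with double bonds at C7-C2 and C4-C3 and a single bond at C2-C4.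

The partner is `[S:9]=[CH:8]c1ccccc1`, thiobenzaldehyde. C8 carries a phenyl group and one hydrogen and is double-bonded to S9, and S9 has no other substituent.

The right side is a single molecule, `[CH:2]1=[C:4]2CCCC[C@H:3]2[S:9][C@H:8](c2ccccc2)[CH2:7]1`. C7-C8 forms between the methylene end of the vinyl group and the phenyl-bearing carbon. C3-S9 forms between the ring carbon and sulfur. No bond is lost outright, and the remaining changes are changes of order: C8-S9 drops to a single bond, C7-C2 drops to a single bond, C4-C3 drops to a single bond, and C2-C4 rises to a double bond.

The new six-membered ring runs C8, C7, C2, C4, C3, S9, holds sulfur as its one heteroatom and is fused to the carbocycle along C4-C3. S9 ends up as a thioether sulfur between C3 and C8. C7 is now a ring methylene. C3 and C8 each carry one hydrogen and are both drawn as stereocentres.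

Each reaction energy is taken between the separate, relaxed molecules of the two sides; the comparison is of electronic energies in the gas phase; the geometries come from B3LYP-D3(BJ)/def2-SVP and stay the same at both levels.

The reaction energy of this step is -36.9 kcal/mol at M06-2X/def2-TZVP, -39.7 kcal/mol at ωB97M-V/def2-TZVP: the reaction energy shifts by -2.8 kcal/mol.

In this class, with 160 steps counted, the shift has a median of -2.8 kcal/mol, eight of ten from -4.3 kcal/mol to -1.4 kcal/mol; among those counted, this step lies inside that span.

Given a further step of the class, the class's rule gives that step's reaction energy at ωB97M-V/def2-TZVP as the one at M06-2X/def2-TZVP less 2.8 kcal/mol, with a margin of 1.5 kcal/mol, that span's farthest reach from its median; what the margin covers is the shift's spread among the counted steps, not the error of either level; 1.5 kcal/mol of margin on a median of 2.8 kcal/mol is more than half: what carries to a further step is the direction of the shift more than its size.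

On this step -36.9 kcal/mol less 2.8 kcal/mol gives -39.7 kcal/mol, which is the value computed at ωB97M-V/def2-TZVP to the tenth; the rule aside, 2.8 kcal/mol separates the value at M06-2X/def2-TZVP from the value at ωB97M-V/def2-TZVP.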